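Reading `CN(C)C(=O)[CH:3]=[N+:1]=[N-:9].c1coc([C:5]#[CH:7])n1>>CN(C)C(=O)[C@@H:3]1[N:1]=[N:9][C:5](c2ncco2)=[CH:7]1`, the bonds to be made are C3-C7 and N9-C5. The step drawn here, read from left to right, is a 1,3-dipolar cycloaddition of a diazo compound to an alkyne.

Two molecules stand on the left. `CN(C)C(=O)[CH:3]=[N+:1]=[N-:9]` is the diazo compound: C3 carries one hydrogen and the dimethylamide group, and it is bonded to N1, which is bonded in turn to the outer nitrogen N9. The positive formal charge sits on N1 and the negative formal charge on N9. `[CH:7]#[C:5]c1ncco1` is the alkyne: C7 is its end carbon and carries one hydrogen, while C5 carries an oxazole ring, attached through the ring carbon that lies between the ring oxygen and the ring nitrogen.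

One molecule stands on the right, `CN(C)C(=O)[C@H:3]1[CH:7]=[C:5](c2ncco2)[N:9]=[N:1]1`, with a five-membered ring of three carbons and two nitrogens and with neither formal charge left. The ring runs C3, N1, N9, C5, C7 and back to C3. The new bond C3-C7 joins the diazo carbon to the end carbon of the alkyne, and the new bond N9-C5 joins the outer nitrogen to the carbon that bears the oxazole. C3-N1 drops to a single bond, and C7-C5 drops to a double bond. No atom leaves either partner. C3 ends up with four different neighbours, namely N1, C7, its hydrogen and the amide carbon, and the product is drawn as one mirror form at that centre.

Each reaction energy is taken between the separate, relaxed molecules of the two sides; electronic energies in the gas phase are used throughout; the two levels differ in how the energy is computed, not in the structures: the geometries are those of B3LYP-D3(BJ)/def2-SVP. The reaction energy of this step is -51.3 kcal/mol at B3LYP-D3(BJ)/def2-SVP, -52.6 kcal/mol at ωB97M-V/def2-TZVP: the reaction energy shifts by -1.3 kcal/mol. In this class, with 479 steps counted, the same change of level shifts the reaction energy by -2.4 kcal/mol in the median, by -4.2 kcal/mol to -0.6 kcal/mol in eight of ten; this step, one of those counted, lies inside that span. For a further step in this class, the estimate of the reaction energy at ωB97M-V/def2-TZVP is the value at B3LYP-D3(BJ)/def2-SVP less 2.4 kcal/mol, with a margin of 1.8 kcal/mol, as far as that span reaches from the median; the margin is on the shift between the two levels alone, not on how accurate either level is. For this step the rule yields -51.3 kcal/mol less 2.4 kcal/mol, that is -53.7 kcal/mol; at ωB97M-V/def2-TZVP the calculation gives -52.6 kcal/mol; the difference, 1.1 kcal/mol, is inside the margin.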